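`CC[C:7](=[CH2:4])[CH:1]=[O:9].C1C[CH:6]=[CH:5]O1>>CC[C:7]1=[CH:1][O:9][C@@H:5]2OCC[C@@H:6]2[CH2:4]1`

`Cl[C:7](=[CH2:4])[CH:1]=[O:9].C1C[CH:6]=[CH:5]O1>>Cl[C:7]1=[CH:1][O:9][C@H:5]2OCC[C@H:6]2[CH2:4]1`

Read from left to right, both reactions drawn here are of one class: each is a hetero-Diels-Alder reaction of a heterodiene with an alkene.

The single change between the two structures sits on C7: the ethyl member carries an ethyl group there, the chloro member a chlorine atom. Everything else in the two drawings is the same, except that the products' ring fusions at C5 and C6 are drawn as mirror images; the hand is arbitrary, as each reaction gives both enantiomers. In both, one molecule is an unsaturated aldehyde: C4 is a terminal methylene carbon double-bonded to C7, and C7 is joined to the aldehyde carbon C1, which is double-bonded to O9. The partner in both is dihydrofuran, a five-membered ring holding one oxygen, with its double bond between C6 and C5; C5 is the alkene carbon bonded to the ring oxygen. Two bonds form: C4-C6 and O9-C5. No atom loses its link to a neighbour. C4-C7 drops to a single bond, C1-O9 drops to a single bond, C6-C5 drops to a single bond, and C7-C1 rises to a double bond. The changed group stands on neither new bond: C7 is next to C4, one end of C4-C6, and next to C1. Each product has a new six-membered ring of C4, C7, C1, O9, C5 and C6, fused to the five-membered ring through C5 and C6. C5 now bears two oxygens, and the ring double bond lies between C7 and C1, with the ethyl group or the chlorine atom on C7.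

A barrier means, for both members, the height above the separated molecules; the energies in both media rest on the geometries optimised in the gas phase; a gap is called only where it is larger than 1.0 kcal/mol; all barriers here are electronic energies from one level, B3LYP-D3(BJ)/def2-SVP. Each member's transition state is the exo one; the endo paths are not compared here.

The ethyl member's barrier stands at 14.7 kcal/mol and the chloro member's at 9.9 kcal/mol in the gas phase: the two lie 4.8 kcal/mol apart, and the chloro member has the lower barrier.

The barriers in a conductor-like polarizable continuum model of acetonitrile are 14.1 kcal/mol for the ethyl member and 7.8 kcal/mol for the chloro member, a gap of 6.3 kcal/mol with the chloro member as the lower.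

Between the gas phase and the conductor-like model of acetonitrile the two barriers move by -0.6 kcal/mol (the ethyl member) and -2.1 kcal/mol (the chloro member); with its sign, as the chloro member's barrier less the ethyl member's, the gap reads -4.8 kcal/mol and then -6.3 kcal/mol: a move of 1.5 kcal/mol.

For the 110 pairs counted in this class, which 138 reactions make up, a barrier's move has a median size of 1.0 kcal/mol, a gap's move one of 0.5 kcal/mol, and eight of ten gaps move by no more than 1.3 kcal/mol; where the gap is called in the gas phase, in 65 pairs, the order holds in the conductor-like model of acetonitrile in 63, turns in none and is too close to call in 2; this pair is among those counted.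

With a further pair of the class in view, take the gap in the gas phase as the estimate of the gap in the conductor-like model of acetonitrile, usually to within 1.3 kcal/mol; a single barrier is another matter: its median move, 1.0 kcal/mol, is at least twice the gap's, 0.5 kcal/mol; the 1.3 kcal/mol comes from the spread of the gaps' moves and says nothing of the error of the continuum model.

Here the gap moves by 1.5 kcal/mol, which is beyond the allowance of 1.3 kcal/mol; and the order stands: the lower barrier is the chloro member's in the gas phase and in the conductor-like model of acetonitrile.

How often such an estimate holds was counted on some computed cases of the class; for further cases it may hold less often.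

B3LYP-D3(BJ)/def2-SVP puts the gas-phase barriers too low: on the same geometries ωB97M-V/def2-TZVP gives 22.5 kcal/mol for the ethyl member and 17.3 kcal/mol for the chloro member.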